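`C[C:1](=[O:10])[CH:5]=[C:4]=[O:9].CC(C)[C:6]#[CH:2]>>CC(C)[c:6]1[c:4](=[O:9])[cH:5][c:1](C)[o:10][cH:2]1`

`C[C:1](=[O:10])[CH:5]=[C:4]=[O:9].FC(F)(F)[C:6]#[CH:2]>>C[c:1]1[o:10][cH:2][c:6](C(F)(F)F)[c:4](=[O:9])[cH:5]1`

As drawn, from left to right, either reaction is a [4+2] cycloaddition of an alpha-oxoketene with an alkyne to a 4H-pyran-4-one.

The one change: the group on C6 of the alkyne is isopropyl in the isopropyl member and trifluoromethyl in the trifluoromethyl member. The other partner is the same alpha-oxoketene in both. It has a methyl group on C1, a ketone oxygen O10 double-bonded to C1, and a hydrogen on C5; C1 is singly bonded to C5, and C4, the central ketene carbon, is double-bonded to both C5 and O9. The alkyne is terminal, with its triple bond between C2, which carries the hydrogen, and C6. Two bonds form in each reaction: O10-C2 and C4-C6. No atom leaves. The drawn bonds between them shift: O10-C1 drops to a single bond, C1-C5 rises to a double bond, C5-C4 drops to a single bond, and the triple bond C2-C6 becomes a double bond. The changed group sits directly on C6, an atom that gains a bond. Each product is a six-membered ring with one oxygen atom in it. Going round that ring: O10, C2, C6, C4, C5, C1. O9 is the carbonyl oxygen on C4, the methyl group stays on C1, and the varied group stands on C6, next to C4.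

The geometries come from B3LYP-D3(BJ)/def2-SVP for both levels; two barriers that lie 1.0 kcal/mol or less apart count as too close to call; a barrier means, for both members, the height above the separated molecules; the barriers are given in electronic energy, in the gas phase. At B3LYP-D3(BJ)/def2-SVP one finds a barrier of 15.1 kcal/mol for the isopropyl member and of 13.8 kcal/mol for the trifluoromethyl member; between the two lies a gap of 1.3 kcal/mol, the trifluoromethyl member being the lower. At ωB97M-V/def2-TZVP, the isopropyl member has a barrier of 23.6 kcal/mol and the trifluoromethyl member one of 21.4 kcal/mol; the trifluoromethyl member's is the lower by 2.2 kcal/mol. The isopropyl member's barrier moves by +8.5 kcal/mol from B3LYP-D3(BJ)/def2-SVP to ωB97M-V/def2-TZVP, the trifluoromethyl member's by +7.6 kcal/mol: the gap (the trifluoromethyl member's barrier less the isopropyl member's) goes from -1.3 kcal/mol to -2.2 kcal/mol and so moves by 0.9 kcal/mol. For the 299 pairs counted in this class, which 216 reactions make up, by size, the median move is 7.6 kcal/mol for a barrier and 0.5 kcal/mol for a gap, and eight gaps of ten move by 0.9 kcal/mol or less; the order that is called at B3LYP-D3(BJ)/def2-SVP, in 196 pairs, stands at ωB97M-V/def2-TZVP in 168, is turned round in none and is too close to call in 28; the count takes in this pair too. Turning to a further pair of the class, the gap at ωB97M-V/def2-TZVP is estimated as the gap at B3LYP-D3(BJ)/def2-SVP, plus or minus 0.9 kcal/mol in eight cases of ten; a barrier by itself moves by 7.6 kcal/mol in the median, at least twice as far as a gap (0.5 kcal/mol); these numbers leave aside how near either level comes to the truth. Worked on this pair: a move of 0.9 kcal/mol, within the allowance of 0.9 kcal/mol; and the order stands: the lower barrier is the trifluoromethyl member's at B3LYP-D3(BJ)/def2-SVP and at ωB97M-V/def2-TZVP.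

How often such an estimate holds was counted on some computed cases of the class; for further cases it may hold less often.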